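`C[C:8]#[N:7].C=[C:4](C)[CH:6](C)[NH2:3]`

I have this amine and this nitrile in front of me: which bonds change, and how high is the climb?

Good question. Start with what the drawing gives you, and read the groups atom by atom. In the amine, N3 carries two hydrogens, one of them named H3, and N3 sits on C6. C6 bears a methyl group and one hydrogen. Its neighbour C4 carries a methyl group and a methylene end joined to it by a double bond. In the nitrile, C8 carries a methyl group and is triple-bonded to N7. The step as drawn is `C[C:8]#[N:7].C=[C:4](C)[CH:6](C)[NH2:3]>>[H]/[N:3]=[CH:6]/C.C=[C:4](C)/[C:8](C)=[N:7]\[H]`.

Now read the labels across the arrow. On the right, N3 and C6 stand apart as a small imine: N3 keeps one hydrogen, and C6 keeps its methyl group and its hydrogen. The second product has C8 joined to its methyl group, to N7 and to C4, and N7 now carries the former H3. The methylene end and the methyl group on C4 stay as they were drawn. So two bonds form, C8-C4 and N7-H3, and two bonds break, C4-C6 and H3-N3. C6-N3 rises to a double bond, and the triple bond C8-N7 ends as a double bond. Trace those changes round and you get a ring of six atoms at the transition state: N3, C6, C4, C8, N7 and H3.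

Before looking at any number, consider how a forecaster argued from these structures. The forecaster reasoned that the cost should come from breaking a carbon-carbon single bond and from giving up part of the triple bond. It reasoned that the linear cyano group should bend only reluctantly into a ring. The forecaster expected the trigonal C4 and the mobile hydrogen on nitrogen to soften that cost. The forecaster thought the hydrogen motion should be the softer coordinate. It expected H3-N3 to lengthen ahead of the capture of H3 by N7, with the exchange of partners at C4 coming afterward. The forecaster judged that the step should be uphill toward the products, and that the transition state should lie late. The forecaster concluded that the lag between hydrogen transfer and carbon-carbon exchange should make the path run in two stages.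

Now we can walk along the path, and you need two conventions for that. Unless something else is named, an energy here is an electronic energy at B3LYP-D3(BJ)/def2-SVP in the gas phase, and a barrier is counted from the complex of the two partners. Also, the bond orders are of Wiberg's kind, in the IAO basis.

Keep your eye on the four bonds that are made or broken, and read each one by its length and its bond order. Here is the first place to stop. 51% into the stretch of the path in which the bonds change, the electronic energy at B3LYP-D3(BJ)/def2-SVP in the gas phase stands at 60.1 kcal/mol above the complex of the two partners; C8-C4 is 1.76 Å long (bond order 0.64), N7-H3 is 1.57 Å long (0.20), C4-C6 is 2.01 Å long (0.51), H3-N3 is 1.08 Å long (0.70).

Where, then, is the top of the hill? The transition state comes at 54% of the stretch of the path in which the bonds change. The blind forecast that the transition state would be late does not hold: judged by how far the bond changes have come, the transition state is central.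

How high is that top? In the calculation the climb comes out as a barrier of 60.6 kcal/mol in electronic energy above the complex of the two partners at B3LYP-D3(BJ)/def2-SVP in the gas phase, beside a barrier of 74.3 kcal/mol in electronic energy above the complex of the two partners at ωB97M-V/def2-TZVP//B3LYP-D3(BJ)/def2-SVP in the gas phase. As for the height, the blind forecast of 52.0 kcal/mol for the barrier in electronic energy above the complex of the two partners at B3LYP-D3(BJ)/def2-SVP in the gas phase was 8.6 kcal/mol too low.

Next comes the question of timing, which is worth asking of any step with this many changing bonds. Do the four bonds change together or one after the other? A handy measure is the place where each bond has gone through the middle of its change. C8-C4 reaches half of its change at 42% of the stretch of the path in which the bonds change, and C4-C6 reaches half of its change at 52% of that stretch. H3-N3 reaches half of its change at 62% of that stretch, and N7-H3 reaches half of its change at 63% of that stretch. Along the path N7-H3 lags behind C8-C4, and along the path H3-N3 lags behind C8-C4. So the forecast that the exchange of partners at C4 would come after the hydrogen transfer does not hold. The blind forecast that H3-N3 would change before N7-H3 along the path stays open: the calculation does not settle it. Turning to the overall shape of the path, the forecast that the path would run in two stages does not hold: along the path the bonds change in one stage.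

One more stop remains, on the far side of the hill. Look at the same four bonds once more, and compare each with what you saw at the first stop.

99% into the stretch of the path in which the bonds change, the electronic energy at B3LYP-D3(BJ)/def2-SVP in the gas phase stands at 24.8 kcal/mol above the complex of the two partners; C8-C4 is 1.53 Å long (bond order 0.98), N7-H3 is 1.04 Å long (0.83), C4-C6 is 2.51 Å long (0.05), H3-N3 is 1.80 Å long (0.09). At 99% of that stretch the path is not yet at its end: the energy there lies 20.0 kcal/mol above the minimum at the product end of the path. The calculation gives a 4.8 kcal/mol reaction energy in electronic energy between the minima at the two ends of the path at B3LYP-D3(BJ)/def2-SVP in the gas phase.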